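`C[C:7]#[N:2].N[C:8](=[O:5])[OH:6]`

At the saddle point the reacting atoms form a ring of six: N2, C7, O5, C8, O6 and H6. The two molecules that build it are the nitrile `C[C:7]#[N:2]` and the acid `N[C:8](=[O:5])[OH:6]`, and the whole change is written as `C[C:7]#[N:2].N[C:8](=[O:5])[OH:6]>>C/[C:7](=[N:2]/[H])[O:5][C:8](N)=[O:6]`. Reading round the ring from the drawn structures, the carbonyl oxygen O5 of the acid meets the nitrile carbon, and C7-O5 forms. The hydroxyl hydrogen H6 is handed across: O6-H6 breaks and N2-H6 forms. Inside the acid the two oxygen atoms exchange their roles. C8-O5 drops to a single bond, and C8-O6 rises to a double bond. The nitrile's triple bond, C7-N2, is drawn as a double bond in the product `[H]/N=C(/C)OC(N)=O`. Three bonds are made or broken as drawn, and three others change their order.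

The saddle point and the minima on both sides of it were optimised at B3LYP-D3(BJ)/def2-SVP in the gas phase. Every other level discussed below is a single point on those structures. What remains open is a matter of numbers. How high is the climb to this ring? By how much does the answer move when the level is changed, and in which direction? What is the share of the dispersion term?

A convention is needed before any energy is quoted: unless something else is named, an energy here is an electronic energy at B3LYP-D3(BJ)/def2-SVP in the gas phase, and a barrier is counted from the separated molecules.

The shifts come before the barriers themselves. Within the geometry's own level, the calculation shows that at B3LYP-D3(BJ)/def2-SVP, in electronic energy, the D3(BJ) dispersion term lowers the barrier, counted from the separated molecules, by 3.5 kcal/mol. Going next to another level on the same structures, the calculation finds that set against B3LYP-D3(BJ)/def2-SVP, M06-2X/def2-TZVP//B3LYP-D3(BJ)/def2-SVP raises the barrier, counted from the separated molecules, by 7.9 kcal/mol, both in electronic energy in the gas phase. For the remaining level the calculation finds that set against B3LYP-D3(BJ)/def2-SVP, ωB97M-V/def2-TZVP//B3LYP-D3(BJ)/def2-SVP raises the barrier, counted from the separated molecules, by 7.1 kcal/mol, both in electronic energy in the gas phase.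

These statements concern these levels and this one saddle point, and nothing is claimed beyond them. For the barriers themselves, the calculations give the following: with the saddle point and the minima on both sides kept as optimised at B3LYP-D3(BJ)/def2-SVP, the barrier in electronic energy above the separated molecules in the gas phase comes to 10.7 kcal/mol at B3LYP-D3(BJ)/def2-SVP, 14.2 kcal/mol at B3LYP/def2-SVP, 18.6 kcal/mol at M06-2X/def2-TZVP and 17.9 kcal/mol at ωB97M-V/def2-TZVP.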